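The difluoromethyl member is drawn as `C[C@@:7](C(F)F)([CH2:9][CH:2]=[CH2:3])[CH:1]=[CH2:6]>>C/[C:7](C(F)F)=[CH:1]/[CH2:6][CH2:3][CH:2]=[CH2:9]`, and the propanoyl member as `CCC(=O)[C@:7](C)([CH2:9][CH:2]=[CH2:3])[CH:1]=[CH2:6]>>CCC(=O)/[C:7](C)=[CH:1]\[CH2:6][CH2:3][CH:2]=[CH2:9]`. Taken from left to right as drawn, the one reaction is a Cope rearrangement and so is the other.

In both reactions the same six labelled carbons carry the change. The left-hand side of each is one open-chain molecule in which C7 bears four different groups: a methyl group, the group that varies, the three-carbon arm C9, C2, C3 with its double bond between C2 and C3, and the two-carbon arm C1, C6 with its double bond between C1 and C6. The right-hand side of each is again one open-chain molecule. Its new bond is C3-C6, which forms between the ends of the two arms. C9-C7 breaks. C2-C9 rises to a double bond, and C3-C2 drops to a single bond. C7-C1 rises to a double bond, and C1-C6 drops to a single bond. The one group changed is the group on C7: difluoromethyl in the difluoromethyl member, propanoyl in the propanoyl member, the latter attached through its carbonyl carbon. On both sides of each reaction that group sits directly on C7, an atom whose bonds change.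

The same structures, those optimised at B3LYP-D3(BJ)/def2-SVP, are used at both levels; two reaction energies within 1.0 kcal/mol of each other are too close to call; otherwise the more negative one is named as the lower; one definition serves both members: right-hand side less left-hand side, taken between the reactant and the product, each at its lowest located minimum; gas phase and electronic energy are common to the four reaction energies.

The reaction energies at B3LYP-D3(BJ)/def2-SVP are -1.2 kcal/mol (the difluoromethyl member) and -4.6 kcal/mol (the propanoyl member): the propanoyl member is lower in reaction energy by 3.4 kcal/mol.

The difluoromethyl member has a reaction energy of 0.1 kcal/mol at ωB97M-V/def2-TZVP, the propanoyl member one of -1.7 kcal/mol; the two differ by 1.8 kcal/mol, with the propanoyl member the lower.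

The propanoyl member's reaction energy less the difluoromethyl member's equals the energy of an exchange on paper, in which the propanoyl member's reaction runs forwards and the difluoromethyl member's backwards.

Between B3LYP-D3(BJ)/def2-SVP and ωB97M-V/def2-TZVP the shifts in reaction energy are +1.3 kcal/mol for the difluoromethyl member, +2.9 kcal/mol for the propanoyl member: the difference goes from -3.4 kcal/mol to -1.8 kcal/mol, a change of 1.6 kcal/mol.

Within the class (249 counted pairs from 192 reactions), a reaction energy shifts by 1.7 kcal/mol in the median, a difference by 0.7 kcal/mol (sizes only); eight in ten differences change by 1.3 kcal/mol at most; for the 184 pairs that can be ranked at B3LYP-D3(BJ)/def2-SVP, the ranking at ωB97M-V/def2-TZVP is the same in 155, reversed in none and too close to call in 29; this pair was itself counted.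

Looking ahead to the next pair of this class, take the difference at ωB97M-V/def2-TZVP to be its value at B3LYP-D3(BJ)/def2-SVP: within 1.3 kcal/mol of that value eight times out of ten; the ranking is kept in 155 of 184 ranked pairs; one reaction energy alone shifts by 1.7 kcal/mol in the median, at least double the 0.7 kcal/mol of a difference; the counts compare one setting with the other and give no verdict on either level.

Carried over unchanged, this pair's difference would be off by 1.6 kcal/mol, outside the 1.3 kcal/mol allowed; and the propanoyl member keeps the lower reaction energy from B3LYP-D3(BJ)/def2-SVP to ωB97M-V/def2-TZVP.

How often such an estimate holds was counted on some computed cases of the class; for further cases it may hold less often.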